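Start with the left side of `C[C:7](C)=[C:8](/[C:3](N)=C/O)[NH2:6]>>C[C:7](C)([C-:8]=[NH2+:6])/[C:3](N)=C/O`. C7 carries two methyl groups and is double-bonded to C8. C8 carries C3 and an amino group, whose nitrogen is N6. C3 in turn carries a second amino group and a double bond to a carbon bearing a hydroxyl group. Now the right side. C7 has kept its two methyl groups and also holds C3. C8 carries a formal negative charge, and N6, double-bonded to C8, a formal positive one.

What has to happen? The new bond C3-C7 forms and C8-C3 breaks, so C3 with its groups passes from C8 to the neighbouring C7. Meanwhile C8-N6 rises to a double bond and C8-C7 drops to a single bond. At the saddle point, C3, C7 and C8 form a ring of three atoms, and C8-N6 lies outside it.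

The saddle point and the minima on both sides were optimised at B3LYP-D3(BJ)/def2-SVP. Every other level you meet here is a single point on those geometries. So two questions are open. How high is the barrier? And how far does that number differ from level to level?

What follows is electronic energy at B3LYP-D3(BJ)/def2-SVP in the gas phase wherever nothing else is named, with each barrier counted from the minimum at the reactant end of the path. The calculation puts the step at a barrier in electronic energy above the minimum at the reactant end of the path at B3LYP-D3(BJ)/def2-SVP in the gas phase that comes to 69.8 kcal/mol. The two ends of the step are separated by a reaction energy of 37.5 kcal/mol in electronic energy between the minima at the two ends of the path at B3LYP-D3(BJ)/def2-SVP in the gas phase.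

Which level comes next? Take B3LYP/def2-SVP, on the same basis set. For the saddle point you get a barrier in electronic energy above the minimum at the reactant end of the path at B3LYP/def2-SVP//B3LYP-D3(BJ)/def2-SVP in the gas phase that comes to 70.3 kcal/mol. The two ends come out with a reaction energy of 38.4 kcal/mol in electronic energy between the minima at the two ends of the path at B3LYP/def2-SVP//B3LYP-D3(BJ)/def2-SVP in the gas phase. Set against B3LYP-D3(BJ)/def2-SVP, B3LYP/def2-SVP//B3LYP-D3(BJ)/def2-SVP moves the barrier, counted from the minimum at the reactant end of the path, by 0.4 kcal/mol, which counts as about the same, both in electronic energy in the gas phase.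

What happens with another functional and another basis set? Turn to M06-2X/def2-TZVP. The saddle point now stands at a barrier in electronic energy above the minimum at the reactant end of the path at M06-2X/def2-TZVP//B3LYP-D3(BJ)/def2-SVP in the gas phase that comes to 70.0 kcal/mol. For the two ends you read a reaction energy of 35.3 kcal/mol in electronic energy between the minima at the two ends of the path at M06-2X/def2-TZVP//B3LYP-D3(BJ)/def2-SVP in the gas phase. Set against B3LYP-D3(BJ)/def2-SVP, M06-2X/def2-TZVP//B3LYP-D3(BJ)/def2-SVP moves the barrier, counted from the minimum at the reactant end of the path, by 0.1 kcal/mol, which counts as about the same, both in electronic energy in the gas phase.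

One level remains. Its value for the saddle point is a barrier in electronic energy above the minimum at the reactant end of the path at ωB97M-V/def2-TZVP//B3LYP-D3(BJ)/def2-SVP in the gas phase that comes to 70.0 kcal/mol. The two ends are separated by a reaction energy of 33.5 kcal/mol in electronic energy between the minima at the two ends of the path at ωB97M-V/def2-TZVP//B3LYP-D3(BJ)/def2-SVP in the gas phase. Set against B3LYP-D3(BJ)/def2-SVP, ωB97M-V/def2-TZVP//B3LYP-D3(BJ)/def2-SVP moves the barrier, counted from the minimum at the reactant end of the path, by 0.1 kcal/mol, which counts as about the same, both in electronic energy in the gas phase.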